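A forecaster looking at this step had the structures, the bonds that change, the level and the medium in view, and it had no number of the calculation. Partner A is `C[C:9](C)=[N+:8]=[N-:3]`, which bears N3, N8 and C9, and partner B is `[CH2:5]=[C:4](C)C`, which bears C4 and C5. Partner A is a chain of C9, N8 and N3, with a formal positive charge on N8 and a formal negative charge on N3. Partner B has a double bond between C4 and C5. C9 and C4 each carry two methyl groups, and C5 is a methylene end. The drawn product is a five-membered ring with two adjacent nitrogens. Two bonds form, C9-C5 and N3-C4, and nothing breaks, while C9-N8 drops to a single bond and C5-C4 drops to a single bond.

The forecaster reasoned that the methyl groups would make both partners electron-rich, and it judged this pairing a poor frontier-orbital match. The forecaster thought that the two methyl groups on C4 would make the approach of N3 harder. Both effects should push the barrier up. C9 should be the nucleophilic end of partner A, and its target should be the exposed methylene end C5. Bond formation was expected to lead at C9-C5, which would make it the shorter forming bond. The forecaster reasoned that N3-C4 would trail because the terminal nitrogen would be the less nucleophilic end and C4 would become a quaternary centre. The forecaster judged that the step would be strongly exothermic, so the transition state should be early.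

On the computed path, the path has a single stage. What follows is enthalpy at M06-2X/def2-TZVP on geometries from B3LYP-D3(BJ)/def2-SVP in the gas phase wherever nothing else is named, with each barrier counted from the separated molecules. From one side of the reaction to the other there is a -36.3 kcal/mol reaction energy in enthalpy between the separate, relaxed molecules of the two sides at M06-2X/def2-TZVP//B3LYP-D3(BJ)/def2-SVP in the gas phase. Reaching the saddle point costs distortion, and the electronic distortion energy of partner B at B3LYP-D3(BJ)/def2-SVP in the gas phase, 6.9 kcal/mol, is smaller than that of partner A, 18.0 kcal/mol. Opposite this cost stands an electronic interaction energy of -14.3 kcal/mol between the two distorted partners at the transition state at B3LYP-D3(BJ)/def2-SVP in the gas phase. The electronic profile then shows a barrier in electronic energy above the separated molecules at B3LYP-D3(BJ)/def2-SVP in the gas phase that comes to 10.5 kcal/mol. The enthalpy profile has a barrier in enthalpy above the separated molecules at M06-2X/def2-TZVP//B3LYP-D3(BJ)/def2-SVP in the gas phase that comes to 15.7 kcal/mol. The blind forecast of 19.0 kcal/mol for the barrier in enthalpy above the separated molecules at M06-2X/def2-TZVP//B3LYP-D3(BJ)/def2-SVP in the gas phase came out 3.3 kcal/mol too high.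

Now the geometry. The finished ring has C9-C5 at 1.55 Å at the product end of the path and N3-C4 at 1.50 Å. The optimised saddle point has C9-C5 at 2.26 Å at the transition state. The forecast of 2.20 Å for C9-C5 came out 0.06 Å too short, which counts as a hit. The other forming bond appears in that structure as N3-C4 at 2.31 Å. The forecast of 2.55 Å for N3-C4 came out 0.24 Å too long.

Bond orders describe the same structure. By bond order is meant the Wiberg bond order in the IAO basis, by charge the IAO charge, at B3LYP-D3(BJ)/def2-SVP. For the new bonds, the bond order of N3-C4 at the transition state, 0.26, is smaller than that of C9-C5, 0.33. Within the two partners the same structure carries a bond order of 1.26 for C9-N8 at the transition state and a bond order of 1.58 for C5-C4. C9-C5 has covered 33% of the way to its product bond order, and N3-C4 has covered 28% of the way to its product bond order. On average the two forming bonds stand at 30% of their change in bond order. That leaves the place of the saddle point on the path: the blind forecast that the transition state would be early holds: the saddle point is early.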